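`C/[N:6]=[C:8](\c1ccc(-c2cc(F)cc(F)c2)cc1)[N:4]=[N+:3]=[N-:7]`

Which bonds have to be made and broken on the way from this azide to its tetrazole?

N6-N7 has to be made, and N3-N7, N4-N3, N6-C8 and C8-N4 change their bond order, as you can trace in the labelled reaction: `C/[N:6]=[C:8](\c1ccc(-c2cc(F)cc(F)c2)cc1)[N:4]=[N+:3]=[N-:7]>>C[n:6]1[c:8](-c2ccc(-c3cc(F)cc(F)c3)cc2)[n:4][n:3][n:7]1`. As drawn, from left to right, this step is an azide-tetrazole ring closure.

Take the reactant atom by atom. N6 carries a methyl group and is joined to C8 by a double bond. C8 has two further neighbours: N4 and a phenyl ring. That phenyl ring bears, at the position para to C8, a second phenyl ring with fluorine atoms at both of its meta positions. N4 begins the azide chain, drawn with a double bond from N4 to N3 and another from N3 to N7. N3 bears a formal positive charge and the terminal N7 a formal negative charge.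

Now follow the chain from one end to the other: N6, C8, N4, N3, N7. Its two end atoms, N6 and N7, have no bond between them in the reactant, and they are the pair that must meet. N6-N7 forms as the one new sigma bond. C8-N4, a single bond in the azide, gains double-bond character. N6-C8, N4-N3 and N3-N7, all drawn double in the azide, go down in bond order as they become ring bonds. Nothing breaks as drawn: each atom of the chain keeps its neighbours.

New in the product, `C[n:6]1[n:7][n:3][n:4][c:8]1-c1ccc(-c2cc(F)cc(F)c2)cc1`, is a five-membered ring of four nitrogen atoms and one carbon atom, closed by N6-N7. N6 still bears the methyl group, C8 still bears the biaryl group, and the formal charges of the azide are gone.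

Both barriers are electronic energies in the gas phase, counted from the reactant at its lowest located minimum, on geometries from B3LYP-D3(BJ)/def2-SVP. 13.0 kcal/mol at B3LYP-D3(BJ)/def2-SVP, 13.8 kcal/mol at ωB97M-V/def2-TZVP: this step's barrier moves by +0.8 kcal/mol between the two. In its class, 355 steps computed alike, the same change comes to -0.4 kcal/mol in the median and to between -1.0 kcal/mol and +0.8 kcal/mol in eight of ten: this step lies at the upper edge of that span. The class's median move, -0.4 kcal/mol, is small: what counts on a next step of this class computed alike is the allowance: the barrier at B3LYP-D3(BJ)/def2-SVP with the median added came within 1.2 kcal/mol of the barrier at ωB97M-V/def2-TZVP in eight of ten or more of these steps. For this step the sum is 12.6 kcal/mol and the barrier at ωB97M-V/def2-TZVP 13.8 kcal/mol: 1.2 kcal/mol apart, within the allowance.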